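`Clc1ccc(/[CH:3]=[S+:1]/[O-:9])cc1.c1coc([C:7]#[CH:4])n1`

The ring to watch has five atoms, C3, S1, O9, C7 and C4, and the reaction as drawn shows where they come from: `Clc1ccc(/[CH:3]=[S+:1]/[O-:9])cc1.c1coc([C:7]#[CH:4])n1>>Clc1ccc([C@H:3]2[S:1][O:9][C:7](c3ncco3)=[CH:4]2)cc1`. As drawn, from left to right, this step is a 1,3-dipolar cycloaddition of a sulfine (a thiocarbonyl oxide) to an alkyne.

On the left, C3 carries a hydrogen and a benzene ring with chlorine para to it, and C3 is double-bonded to S1. S1 bears the formal plus charge and holds O9, which bears the formal minus charge. The alkyne, `[CH:4]#[C:7]c1ncco1`, has a hydrogen on C4 and an oxazole ring on C7, joined through the ring carbon that lies between oxygen and nitrogen. The product is a five-membered ring, `Clc1ccc([C@@H:3]2[CH:4]=[C:7](c3ncco3)[O:9][S:1]2)cc1`. Going round it, S1 is bonded to C3 and O9, O9 to C7, C7 to C4 by a double bond, and C4 to C3. The hydrogen and the benzene ring stay on C3, the hydrogen stays on C4, and the oxazole ring stays on C7.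

Two bonds form, C3-C4 and O9-C7. C3-S1 drops to a single bond, and C4-C7 ends as a double bond. That leaves plain questions for the calculation: where the transition state lies, what its barrier is, and whether the two new bonds change together or one after the other.

Barriers are counted from the complex of the two partners; unless something else is named they are given in electronic energy, in the gas phase, at B3LYP-D3(BJ)/def2-SVP. The charges are IAO charges and the bond orders are of Wiberg's kind, in the IAO basis.

Start with C3 and C4, and with O9 and C7. 2% into the stretch of the path in which the bonds change, the electronic energy at B3LYP-D3(BJ)/def2-SVP in the gas phase stands at 11.3 kcal/mol above the complex of the two partners; C3-C4 is 2.55 Å long (bond order 0.07), O9-C7 is 2.68 Å long (0.04).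

Where does the transition state lie? The transition state lies at 33% of the stretch of the path in which the bonds change. How high does it stand? The calculation finds an 18.8 kcal/mol barrier in electronic energy above the complex of the two partners at B3LYP-D3(BJ)/def2-SVP in the gas phase. Beside that stands a 26.0 kcal/mol barrier in electronic energy above the complex of the two partners at ωB97M-V/def2-TZVP//B3LYP-D3(BJ)/def2-SVP in the gas phase.

How far have the bond changes come there? Judged by how far the bond changes have come at the transition state, 30% on average (under 40% early, over 60% late), the transition state is early; the per cent of the stretch says where it lies on the way, which is another measure. Which of the two new bonds has come further at that point? C3-C4 is further along than O9-C7 at the transition state.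

Do C3-C4 and O9-C7 change together or one after the other? Along the path C3-C4 changes before O9-C7. In numbers, C3-C4 reaches half of its change at 36% of the stretch of the path in which the bonds change, and O9-C7 reaches half of its change at 65% of that stretch. The path has a single stage.

Now back to C3-C4 and O9-C7. 76% into the stretch of the path in which the bonds change, the electronic energy at B3LYP-D3(BJ)/def2-SVP in the gas phase stands at 8.7 kcal/mol below the complex of the two partners; C3-C4 is 1.58 Å long (bond order 0.95), O9-C7 is 1.84 Å long (0.70). The point at 76% of that stretch is not the path's end: its energy stands 44.8 kcal/mol above the minimum at the product end of the path. The step has a -53.5 kcal/mol reaction energy in electronic energy between the minima at the two ends of the path at B3LYP-D3(BJ)/def2-SVP in the gas phase. Oxidised sulfur needs a larger basis than def2-SVP. On the same geometries the more reliable ωB97M-V/def2-TZVP gives this step a reaction energy of -46.8 kcal/mol.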